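Student: When the methoxy group in `CC#CC(C)(N)OC` moves along the carbon chain to give `COC(C)=C=C(C)N`, how does the reaction run, and how high is the climb?

Let us begin with what the drawing shows. With labels on the reacting atoms the reaction is `C[C:4]#[C:2][C:7](C)(N)[O:6]C>>C[C:4](=[C:2]=[C:7](C)N)[O:6]C`. C7 is a saturated carbon that carries four different things: a methyl group, an amino group, the methoxy oxygen O6 and the alkyne carbon C2. C2 is joined by a triple bond to C4, and C4 bears a methyl group. In the product O6 sits on C4, and C2 is the middle carbon of an allene. One bond forms, C4-O6, and one bond breaks, C7-O6. The triple bond C4-C2 drops to a double bond. The single bond C7-C2 rises to a double bond. The four reacting atoms C7, C2, C4 and O6 close a ring of four atoms at the transition state.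

What would one expect from the structures alone? A forecaster who saw no number reasoned that an oxygen crossing from one end of a three-carbon unit to the other would be electronically awkward, so the barrier should be high. It reasoned that the amino group on C7 would ease the passage by taking up positive charge as the old carbon-oxygen bond stretches. The forecaster therefore expected the breaking of the old bond to run ahead of the making of the new one. The forecaster judged reactant and product to be about equally stable, so the transition state should sit in the middle of the path. It pictured stretching, bridging and closing as a single continuous event over one saddle.

Now we walk along the path. Two conventions come before anything else. On the energies: unless something else is named, an energy here is an electronic energy at B3LYP-D3(BJ)/def2-SVP in the gas phase, and a barrier is counted from the minimum at the reactant end of the path. On the bonds: by bond order is meant the Wiberg bond order in the IAO basis, by charge the IAO charge.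

The place to look at is the top of the climb, where O6 stands between its two carbons. 43% into the stretch of the path in which the bonds change, the electronic energy at B3LYP-D3(BJ)/def2-SVP in the gas phase stands at 51.0 kcal/mol above the minimum at the reactant end of the path; C4-O6 is 2.07 Å long (bond order 0.30), C7-O6 is 2.00 Å long (0.38). That top is the saddle point itself, and the calculation gives a 51.0 kcal/mol barrier in electronic energy above the minimum at the reactant end of the path at B3LYP-D3(BJ)/def2-SVP in the gas phase. A single-point energy on the same geometry yields a 55.9 kcal/mol barrier in electronic energy above the minimum at the reactant end of the path at ωB97M-V/def2-TZVP//B3LYP-D3(BJ)/def2-SVP in the gas phase. As to the height, the blind forecast of 38.0 kcal/mol for the barrier in electronic energy above the minimum at the reactant end of the path at B3LYP-D3(BJ)/def2-SVP in the gas phase came out 13.0 kcal/mol too low.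

Where on the path does the saddle stand? The blind forecast that the transition state would be central holds: judged by how far the bond changes have come, the transition state is central.

Beyond the saddle, keep watching the same two distances from O6, and see where the oxygen has settled. 76% into the stretch of the path in which the bonds change, the electronic energy at B3LYP-D3(BJ)/def2-SVP in the gas phase stands at 34.1 kcal/mol above the minimum at the reactant end of the path; C4-O6 is 1.60 Å long (bond order 0.79), C7-O6 is 2.22 Å long (0.08).

Do the two carbon-oxygen bonds change together or one after the other? Concerning the sequence, the blind forecast that C7-O6 would change before C4-O6 along the path holds: along the path C4-O6 lags behind C7-O6.

One question is left, whether the journey has a pause anywhere between its two ends. The forecast that the path would run in one stage holds: the path runs in one stage.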